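How high is the barrier for `C[N@H+:6](c1ccc(Br)cc1)[BH3-:1].O=[C:7]=[O:8]>>C[N:6](c1ccc(Br)cc1)[BH2:1].O=[CH:7][OH:8]`, and how far does that number differ from one level of theory to another?

Take the bonds to be made and broken. Two bonds have to form, H6-O8 and H1-C7, and two have to break, H6-N6 and B1-H1. C7-O8 drops to a single bond. Read the drawing atom by atom: H6 starts on N6 and ends on O8, while H1 starts on B1 and ends on C7. N6 also carries the methyl group and the bromophenyl ring, and both stay on it. The step drawn here, read from left to right, is a transfer of two hydrogens from an amine borane to carbon dioxide.

Now to the number you asked about. The saddle point and the minima on both sides were optimised at B3LYP-D3(BJ)/def2-SVP, and each other level in this answer is a single point on those geometries. A barrier here belongs to a named level. What is the dispersion term worth at the level of the geometry? What does each other level do to the number, in which direction, and by how much? We need a convention for the energies. Here the level is B3LYP-D3(BJ)/def2-SVP in the gas phase, energies are told in electronic energy and a barrier is measured from the separated molecules, save where something else is named.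

Begin with the dispersion term, which is part of the level of the geometry. In the calculation, at B3LYP-D3(BJ)/def2-SVP, in electronic energy, the D3(BJ) dispersion term lowers the barrier, counted from the separated molecules, by 4.2 kcal/mol. The next level is B3LYP/6-31G(d), which differs from the level of the geometry in the basis set and in the dispersion term. For the saddle point of this step, going from B3LYP-D3(BJ)/def2-SVP to B3LYP/6-31G(d)//B3LYP-D3(BJ)/def2-SVP, in electronic energy in the gas phase, raises the barrier, counted from the separated molecules, by 6.9 kcal/mol. Then comes B3LYP-D3(BJ)/def2-TZVP, which keeps the dispersion term and differs in the basis set. On the same structures, going from B3LYP-D3(BJ)/def2-SVP to B3LYP-D3(BJ)/def2-TZVP//B3LYP-D3(BJ)/def2-SVP, in electronic energy in the gas phase, raises the barrier, counted from the separated molecules, by 4.5 kcal/mol.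

With those shifts in hand, what are the barriers themselves? The calculation finds a barrier that comes to 15.3 kcal/mol above the separated molecules, in electronic energy at B3LYP-D3(BJ)/def2-SVP in the gas phase. Taking the levels in the same order, the step has a barrier that comes to 19.5 kcal/mol above the separated molecules, in electronic energy at B3LYP/def2-SVP//B3LYP-D3(BJ)/def2-SVP in the gas phase. Next stands a barrier that comes to 22.2 kcal/mol above the separated molecules, in electronic energy at B3LYP/6-31G(d)//B3LYP-D3(BJ)/def2-SVP in the gas phase. The series closes with a barrier that comes to 19.8 kcal/mol above the separated molecules, in electronic energy at B3LYP-D3(BJ)/def2-TZVP//B3LYP-D3(BJ)/def2-SVP in the gas phase.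

One question remains: how do the two sides of the reaction lie against each other, level by level? For the level of the geometry, the step shows a reaction energy that comes to -2.8 kcal/mol between the separate, relaxed molecules of the two sides, in electronic energy at B3LYP-D3(BJ)/def2-SVP in the gas phase. The next entry is a reaction energy that comes to -4.3 kcal/mol between the separate, relaxed molecules of the two sides, in electronic energy at B3LYP/def2-SVP//B3LYP-D3(BJ)/def2-SVP in the gas phase. Then comes a reaction energy that comes to -3.7 kcal/mol between the separate, relaxed molecules of the two sides, in electronic energy at B3LYP/6-31G(d)//B3LYP-D3(BJ)/def2-SVP in the gas phase. The calculation closes this series with a reaction energy that comes to -1.7 kcal/mol between the separate, relaxed molecules of the two sides, in electronic energy at B3LYP-D3(BJ)/def2-TZVP//B3LYP-D3(BJ)/def2-SVP in the gas phase.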